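Which bonds, by their atom labels, have to be made and broken in `CC(=O)[C:2](C)(C)[c:8]1[n:1][o:6][c:7](=O)[o:3]1>>CC(=O)[C:2](C)(C)[N:1]=[C:8]=[O:3].O=[C:7]=[O:6]`?

The step drawn here, read from left to right, is a loss of carbon dioxide from a dioxazolone to an isocyanate (the Lossen type).

What stands on the left side? A single molecule, `CC(=O)[C:2](C)(C)[c:8]1[n:1][o:6][c:7](=O)[o:3]1`. Its five-membered ring consists of two carbons, one nitrogen and two oxygens. In that ring C8 is bonded to N1 and O3, C7 is bonded to O6 and O3, and N1 is bonded to O6. C7 also carries a carbonyl oxygen outside the ring.

What sits on C2? Two methyl groups and an acetyl group, and its fourth bond goes to C8 of the ring.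

What stands on the right side? Two molecules: the isocyanate `CC(=O)[C:2](C)(C)[N:1]=[C:8]=[O:3]` and carbon dioxide `O=[C:7]=[O:6]`. The isocyanate holds the chain C2, N1, C8, O3. In carbon dioxide, C7 is bonded to O6 and to the carbonyl oxygen.

Which bonds change? C2-N1 forms and C2-C8 breaks, as C2 passes from C8 to N1. N1-O6 and C7-O3 break as well, and these two breaks open the ring. C8-O3 rises to a double bond. O6-C7 rises to a double bond.

A reaction energy is the difference between the separate, relaxed molecules of the two sides; electronic energies in the gas phase are used throughout; the geometries come from B3LYP-D3(BJ)/def2-SVP and stay the same at both levels. The reaction energy of this step is -40.9 kcal/mol at M06-2X/def2-TZVP, -39.8 kcal/mol at ωB97M-V/def2-TZVP, a shift of +1.1 kcal/mol. Among the 256 steps counted for this class, shifts run from +1.4 kcal/mol to +1.9 kcal/mol in eight cases of ten, with a median of +1.6 kcal/mol; this step, one of those counted, lies under that span. On a further step of the class, the estimate of the reaction energy at ωB97M-V/def2-TZVP is the value at M06-2X/def2-TZVP plus 1.6 kcal/mol; 0.3 kcal/mol is the margin (how far that span reaches from its median); the margin tells how well the one level can stand in for the other in this class, not how accurate either is. Applied to this step, the rule turns -40.9 kcal/mol into -39.3 kcal/mol (plus 1.6 kcal/mol), against -39.8 kcal/mol at ωB97M-V/def2-TZVP; the two values lie 0.5 kcal/mol apart, outside the margin.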